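`C[C:1]1=[CH:2][CH2:7][CH:5]=[C:6](C2CCCC2)[CH2:9]1`

I start with the ring. C9 carries H9 and stands between C1, which bears the methyl group, and C6, which bears the cyclopentyl group. C7 carries H7 and stands between C2 and C5, and neither of those two bears a substituent. C1-C2 and C5-C6 are drawn double. C7 and C9 are the two saturated ring carbons. The ring has six carbons, and the cyclopentyl group is a second ring hanging on C6.

The step as drawn is `C[C:1]1=[CH:2][CH2:7][CH:5]=[C:6](C2CCCC2)[CH2:9]1>>C[c:1]1[cH:2][cH:7][cH:5][c:6](C2CCCC2)[cH:9]1.[H][H]`.

As drawn, from left to right, this step is a loss of dihydrogen from a cyclohexa-1,4-diene to an arene.

I fix the list of changes now. H7-C7 breaks. C9-H9 breaks. H7-H9 forms. The drawn arene has no saturated ring carbon left.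

What should happen? The forecaster reasoned that two strong carbon-hydrogen bonds would have to break against one bond formed. It thought the methyl and cyclopentyl groups would pull the barrier a touch under that of the unsubstituted ring. The forecaster argued that the substituents would perturb the two breaking bonds only slightly. It expected those two bonds to lengthen in concert. The forecaster reasoned that a moderately exothermic step with strong bonds to break would have a central transition state. The forecaster pictured a single stage with no intermediate.

Now I need a common footing for the energies. Barriers are counted from the minimum at the reactant end of the path; unless something else is named they are given in electronic energy, in the gas phase, at B3LYP-D3(BJ)/def2-SVP. The bond orders are of Wiberg's kind, in the IAO basis.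

The atoms I watch are H7 and H9, along with C7 and C9. 26% into the stretch of the path in which the bonds change, the electronic energy at B3LYP-D3(BJ)/def2-SVP in the gas phase stands at 43.3 kcal/mol above the minimum at the reactant end of the path; H7-H9 is 1.18 Å long (bond order 0.26), H7-C7 is 1.40 Å long (0.62), C9-H9 is 1.39 Å long (0.63).

Where does the transition state lie? The transition state lies at 36% of the stretch of the path in which the bonds change. The blind forecast that the transition state would be central holds: the three forming and breaking bonds have made 48% of their change in bond order at the transition state, on average: by that measure (under 40% early, over 60% late) it is central; where it lies on the way, in per cent of the stretch, is another measure.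

How high is that saddle? The calculation finds a barrier in electronic energy above the minimum at the reactant end of the path at ωB97M-V/def2-TZVP//B3LYP-D3(BJ)/def2-SVP in the gas phase that comes to 49.9 kcal/mol. The path itself has a barrier in electronic energy above the minimum at the reactant end of the path at B3LYP-D3(BJ)/def2-SVP in the gas phase that comes to 46.2 kcal/mol. The blind forecast of 42.0 kcal/mol for the barrier in electronic energy above the minimum at the reactant end of the path at B3LYP-D3(BJ)/def2-SVP in the gas phase lies 4.2 kcal/mol under the calculated value.

Do H7-C7 and C9-H9 change one after the other, or in step? Along the path H7-C7 and C9-H9 change together. On the sequence of the two bonds, the blind forecast that the two bonds would change together along the path is left without a verdict here.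

As for the shape of the path, the forecast that the path would run in one stage holds: the path has a single stage.

I go back to H7-H9 and its two partners, C7 and C9. 50% into the stretch of the path in which the bonds change, the electronic energy at B3LYP-D3(BJ)/def2-SVP in the gas phase stands at 42.9 kcal/mol above the minimum at the reactant end of the path; H7-H9 is 0.89 Å long (bond order 0.66), H7-C7 is 1.67 Å long (0.25), C9-H9 is 1.66 Å long (0.26).

The point at 50% of that stretch is not the path's end: its energy stands 44.6 kcal/mol above the minimum at the product end of the path. The whole step has a -1.7 kcal/mol reaction energy in electronic energy between the minima at the two ends of the path at B3LYP-D3(BJ)/def2-SVP in the gas phase.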